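`COC[N+:8]([B-:9](C)(C)[CH2:5][CH:7]=[CH2:2])=[CH2:4]`

The bond to be made is C2-C4 and the bond to be broken is C5-B9, in the step `COC[N+:8]([B-:9](C)(C)[CH2:5][CH:7]=[CH2:2])=[CH2:4]>>COC[N:8]([B:9](C)C)[CH2:4][CH2:2][CH:7]=[CH2:5]`.

As drawn, from left to right, this step is a transfer of the allyl group from boron to the imine carbon within the adduct of an allylborane with an imine, over a ring of six, giving an aminoborane.

What is the reactant? It is the adduct: N8 carries a positive formal charge and B9 a negative one, with the single bond B9-N8 between them. N8 also bears a methoxymethyl group and is double-bonded to C4, a methylene carbon. B9 also bears two methyl groups and the allyl chain, joined through its methylene carbon C5. C5 is bonded to C7, a methine carbon, and C7 is double-bonded to the methylene end C2.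

What is the product? It is the aminoborane, with no formal charge on N8 or B9. N8 bears a chain that runs from C4 through C2 and C7 to the methylene end C5.

Which other bonds change in the drawing? C7-C5 rises to a double bond, C2-C7 drops to a single bond, and N8-C4 drops to a single bond.

Barriers are told in electronic energy, at B3LYP-D3(BJ)/def2-SVP; as its zero a barrier has the reactant at its lowest located minimum; every structure stays as optimised in the gas phase; a solvent model changes the energy alone.

For this step the calculation gives a barrier of 7.5 kcal/mol in the gas phase and of 9.8 kcal/mol in a conductor-like polarizable continuum model of acetonitrile: a change of +2.3 kcal/mol.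

Taking the 81 counted steps of the class together, a median shift of +2.1 kcal/mol is found, and a span of +0.9 kcal/mol to +3.2 kcal/mol for eight of ten; this step is one of the counted; it lies within that span.

Should a further step of the class come up, to get the barrier in the conductor-like model of acetonitrile, add 2.1 kcal/mol to the one in the gas phase; the margin on that is 1.2 kcal/mol (so far does the span reach from its median); the margin is on the shift alone, not on how true the continuum model is; more than half of the median shift is margin here (1.2 kcal/mol of 2.1 kcal/mol): the direction carries to a further step, the size much less so.

This step's barrier by the rule is 7.5 kcal/mol plus 2.1 kcal/mol, which is 9.6 kcal/mol, while the conductor-like model of acetonitrile gives 9.8 kcal/mol; the gap, 0.2 kcal/mol, lies inside the margin; had nothing been added, 2.3 kcal/mol would lie between the two. The path computed for this step runs through the boat saddle point.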